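Which bonds and which molecules change in the step `C[N+:4](C)([CH2:2][CH3:9])[CH-:1]C#N>>[CH2:9]=[CH2:2].C[N:4](C)[CH2:1]C#N`?

H9-C1 forms, H9-C9 breaks and C2-N4 breaks. As drawn, from left to right, this step is an alpha',beta elimination of a free ammonium ylide over five centres, the ylide carbon taking the beta hydrogen, giving an alkene and a tertiary amine.

The reactant side is one molecule, the ylide `[CH3:9][CH2:2][N+:4](C)(C)[CH-:1]C#N`, neutral overall, with a positive formal charge on N4 and a negative formal charge on C1. N4 is a quaternary nitrogen bearing two methyl groups, C1 and the ethyl group, which is attached through C2. C1 carries one hydrogen and the cyano group. H9 is one of the three hydrogens on C9, the methyl end of the ethyl group. The product side is two molecules, and neither carries a formal charge. The first is ethene, `[CH2:9]=[CH2:2]`, made up of C9 and C2, and C9-C2 rises to a double bond. The second is the amine `C[N:4](C)[CH2:1]C#N`, in which N4 is a neutral nitrogen with three carbon substituents. In this amine, C1 is a methylene carbon that holds the former H9 and stands between N4 and the cyano group.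

In this class one molecule becomes two; a single level serves throughout, B3LYP-D3(BJ)/def2-SVP in the gas phase, for geometries and harmonic frequencies too; for both reaction energies the reactant side's energy is taken off the product side's: a difference between the separate, relaxed molecules of the two sides; each species counts as an ideal gas at 1 atm, 298.15 K. This step's reaction energy is -14.6 kcal/mol in electronic energy and -29.8 kcal/mol in free energy: a correction of -15.2 kcal/mol. The entropy term alone comes to -12.3 kcal/mol: two molecules move and turn freely where one did, and what was vibration is now free motion; the remaining -2.9 kcal/mol of the correction comes from zero-point energy and thermal enthalpy. Over 8,144 computed steps of every class in which one molecule becomes two (up to 24 non-hydrogen atoms), the corrections have their median at -15.1 kcal/mol; -17.1 kcal/mol to -13.3 kcal/mol holds four in five; for a similar step of a class not counted here: take 15.1 kcal/mol off its electronic reaction energy; margin 2.0 kcal/mol. The margin is too narrow for some kinds of splitting, though, which take off about 18 kcal/mol. Narrowed to this class (34 counted steps) the median correction is -14.8 kcal/mol and four in five fall between -15.4 kcal/mol and -14.6 kcal/mol; the step told here stands inside that range. With the class known, take 14.8 kcal/mol off a further step's electronic reaction energy to get the one in free energy, with a margin of 0.6 kcal/mol (how far that range reaches from its median); what the margin covers is the correction's spread, not the error of a reaction energy. For this step the coarser estimate is -29.7 kcal/mol, the computed value -29.8 kcal/mol: 0.1 kcal/mol away, inside the coarser rule's margin of 2.0 kcal/mol. By the class's median, -14.6 kcal/mol less 14.8 kcal/mol, the estimate for this step is -29.4 kcal/mol: a gap of 0.4 kcal/mol to the computed -29.8 kcal/mol, inside the class's margin of 0.6 kcal/mol; of the two the rule by the count of molecules lands nearer.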